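`CO[C:9]1=[C:6](C2OCCO2)[CH2:8][S:2](=O)(=O)[CH2:3]1>>CO[C:9]([C:6](C1OCCO1)=[CH2:8])=[CH2:3].O=[S:2]=O`

`CO[C:9]1=[C:6](OC(C)C)[CH2:8][S:2](=O)(=O)[CH2:3]1>>CO[C:9]([C:6](OC(C)C)=[CH2:8])=[CH2:3].O=[S:2]=O`

Each of the two reactions drawn here, read from left to right, is a cheletropic loss of sulfur dioxide from a 3-sulfolene to a diene.

What stays the same in the 1,3-dioxolan-2-yl member and the isopropoxy member is the core. Each reactant is built on a five-membered ring of four carbons and one sulfur, and the sulfur carries two oxygens. Going round the ring by label: S2, C3, C9, C6, C8, back to S2. C3 and C8 are methylene carbons, each bonded to S2. C9 and C6 share the ring double bond, and C9 carries a methoxy group. Both reactions break the same two bonds, C8-S2 and C3-S2, which opens the ring. Along the carbons, C8-C6 and C9-C3 each rise to a double bond, and C6-C9 drops to a single bond.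

The one change between the members is the group on C6. In the 1,3-dioxolan-2-yl member it is a saturated five-membered ring with two oxygens, attached through the carbon between them. In the isopropoxy member it is attached through its oxygen. C6 is bonded to C8, one end of a breaking bond, and keeps its three neighbours throughout. The products are sulfur dioxide, from S2 and its two oxygens, and an open-chain diene with C3, C9, C6 and C8 in a row.

Each structure is the one optimised at B3LYP-D3(BJ)/def2-SVP, whatever the level of its energy; a gap is called only where it is larger than 1.0 kcal/mol; the kind of energy and the medium stay the same throughout: electronic energy, in the gas phase; the two barriers have the same kind of zero: the reactant at its lowest located minimum.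

At B3LYP/def2-SVP, the 1,3-dioxolan-2-yl member has a barrier of 19.0 kcal/mol and the isopropoxy member one of 18.4 kcal/mol: 0.6 kcal/mol apart, and so too close to call.

The 1,3-dioxolan-2-yl member's barrier stands at 17.0 kcal/mol and the isopropoxy member's at 18.1 kcal/mol at B3LYP-D3(BJ)/def2-SVP: the two lie 1.1 kcal/mol apart, and the 1,3-dioxolan-2-yl member has the lower barrier.

From B3LYP/def2-SVP to B3LYP-D3(BJ)/def2-SVP the 1,3-dioxolan-2-yl member's barrier moves by -2.0 kcal/mol and the isopropoxy member's by -0.3 kcal/mol; taken as the isopropoxy member's barrier less the 1,3-dioxolan-2-yl member's, the gap is -0.6 kcal/mol at B3LYP/def2-SVP and +1.1 kcal/mol at B3LYP-D3(BJ)/def2-SVP, a move of 1.7 kcal/mol.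

For the 397 pairs counted in this class, which 293 reactions make up, the median size of a barrier's move is 0.7 kcal/mol, that of a gap's move 0.5 kcal/mol; 1.1 kcal/mol or less is the move of eight gaps in ten; among the 246 pairs with a called gap at B3LYP/def2-SVP the order is the same at B3LYP-D3(BJ)/def2-SVP for 192, the other way round for none and too close to call for 54; this pair is among those counted.

If a further pair of this class is in question, the gap at B3LYP/def2-SVP carries over to B3LYP-D3(BJ)/def2-SVP as it is, within 1.1 kcal/mol in eight cases of ten; a barrier by itself moves by 0.7 kcal/mol in the median, more than a gap (0.5 kcal/mol) but less than twice as far; these numbers leave aside how near either level comes to the truth.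

The gap of this pair moves by 1.7 kcal/mol, which lies beyond the 1.1 kcal/mol that covers eight cases of ten; too close to call at B3LYP/def2-SVP, the pair's order is called at B3LYP-D3(BJ)/def2-SVP: the 1,3-dioxolan-2-yl member has the lower barrier.

How often such an estimate holds was counted on some computed cases of the class; for further cases it may hold less often.

With the geometries unchanged, a better level, ωB97M-V/def2-TZVP, gives barriers of 32.1 kcal/mol for the 1,3-dioxolan-2-yl member and 32.4 kcal/mol for the isopropoxy member.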